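As drawn, the two reactants are propane, `[CH3:2][CH2:3][CH3:9]`, and a ketimine, `[H]/[N:8]=[C:4](/C)CC`. In propane the methylene carbon C3 carries the methyl carbon C9 on one side and C2 on the other, and H2 is one of the hydrogens on C2. In the imine, C4 is doubly bonded to N8 and bears a methyl and an ethyl group, while N8 bears one hydrogen. The products are `[CH2:2]=[CH2:3]` and `CC[C:4](C)([CH3:9])[NH2:8]`. To get from one side to the other, C4-C9 forms and N8-H2 forms, while C3-C9 breaks and C2-H2 breaks. C3-C2 rises to a double bond, and C4-N8 drops to a single bond. The reacting atoms C2, C3, C9, C4, N8 and H2 form a ring of six atoms at the transition state.

From the structures, the forecaster reasoned that handing a methyl group from one carbon to another would be very costly, since the migrating carbon would have to bind two partners at once. The forecaster judged that neither alkane bond is activated and that the imine carbon should be only weakly electrophilic. A very high barrier was therefore expected. The forecaster argued that propane is not acidic, so that the hydrogen transfer alone should gain little. It reasoned that the methyl transfer would define the energy maximum, with the bond from C3 to C9 expected to be strongly stretched. The hydrogen was expected to sit roughly between its two partners, and the forecaster concluded that the cleavage of the bond to the methyl group would be the further along of the two.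

The energies are electronic energies at B3LYP-D3/TZVP in the gas phase, each side as the set optimised it, each molecule on its own: the energies and the saddle point come from the RGD1 data set, which assigned the saddle point to this reaction with a trained classifier and reports no path followed from it at a DFT level. Ours are the bond orders (Wiberg, IAO basis) and the IAO charges, at B3LYP-D3(BJ)/def2-SVP on the set's geometries.

The optimised saddle point has C4-C9 at 2.65 Å and N8-H2 at 1.08 Å and C3-C9 at 2.26 Å and C2-H2 at 1.71 Å at the transition state. For the breaking carbon-carbon bond, the forecast of 2.15 Å for C3-C9 came out 0.11 Å too short, which counts as a hit. The forecast of 1.40 Å for N8-H2 came out 0.32 Å too long. How far has each bond come in bond order? On the hydrogen side, C2-H2 stands at 82% of its change in bond order, and N8-H2 stands at 77% of its change in bond order. On the methyl side, C3-C9 stands at 55% of its change in bond order, and C4-C9 stands at 27% of its change in bond order. Concerning the pair that was compared, the forecast that C3-C9 would be further along than N8-H2 at the transition state does not hold: N8-H2 is further along than C3-C9 at the transition state; by the shares of their change, 77% for N8-H2 and 55% for C3-C9. The methyl carbon at this geometry is characterised by a C3-C9 bond order of 0.46 and a C4-C9 bond order of 0.26. Over the whole ring, on average the four forming and breaking bonds stand at 60% of their change in bond order, and the saddle point is late.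

How high is the saddle point? The calculation finds a barrier above the separate reactants that comes to 90.4 kcal/mol. On that height, the blind forecast of 102.0 kcal/mol for the barrier came out 11.6 kcal/mol too high. Between the two sides lies an 11.5 kcal/mol reaction energy. The back reaction of ethylene with the amine faces a reverse barrier of 78.9 kcal/mol above the separate products.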